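`N#C[C:5]1=[C:4](C#N)[C@H:1]2[CH2:3][CH2:6][C@@H:7]1[CH:11]=[C:9]2C(F)(F)F`

Bonds to track, by label, C1-C3, C7-C6 and C6-C3, in this step: `N#C[C:5]1=[C:4](C#N)[C@H:1]2[CH2:3][CH2:6][C@@H:7]1[CH:11]=[C:9]2C(F)(F)F>>N#C[c:5]1[c:4](C#N)[cH:1][c:9](C(F)(F)F)[cH:11][cH:7]1.[CH2:3]=[CH2:6]`. The step drawn here, read from left to right, is a retro-Diels-Alder loss of an alkene from a bicyclooctadiene to an arene.

On the left stands one molecule with a bicyclic skeleton of eight carbons: two bridgehead carbons joined by three two-carbon bridges, two of them unsaturated and one saturated. The bridgeheads are C1 and C7, each with one hydrogen. The saturated bridge is C3 and C6, two methylene carbons. One unsaturated bridge is the double bond C4-C5, with a cyano group on each carbon. The other is the double bond C11-C9, with the trifluoromethyl group on C9 and a hydrogen on C11. On the right stand two molecules: an arene and ethene. C1-C3 and C7-C6 break, and these are the two bonds that tie the saturated bridge to the bridgeheads. C6-C3 rises to a double bond, and C3 and C6 make up the ethene. C1, C4, C5, C7, C11 and C9 make up the arene ring. C1-C4, C1-C9, C5-C7 and C7-C11, drawn single on the left, gain double-bond character in that ring. C4-C5 and C11-C9, drawn double on the left, are ring bonds of the arene on the right. In the arene, C9 with its trifluoromethyl group stands para to C5 and meta to C4.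

Throughout this class one molecule becomes two; each reaction energy is the difference between the separate, relaxed molecules of the two sides: what the product side has, less what the reactant side has; geometries, harmonic frequencies and energies are all computed at B3LYP-D3(BJ)/def2-SVP in the gas phase. The correction of this step is -5.0 kcal/mol: its reaction energy is 6.8 kcal/mol in electronic energy and 1.8 kcal/mol with zero-point energy. Every vibration keeps some energy even at absolute zero, its zero-point energy; two molecules made from one have fewer vibrations together than the one had. For the 8,144 computed steps of whatever class in which one molecule becomes two, the largest with 24 non-hydrogen atoms, the correction has a median of -3.8 kcal/mol, and four in five lie between -5.0 kcal/mol and -2.4 kcal/mol; for any such step of a class not counted here: take 3.8 kcal/mol off its electronic reaction energy; margin 1.4 kcal/mol. -4.4 kcal/mol is the median correction of 149 counted steps of this one class; four in five of them lie from -4.9 kcal/mol to -3.6 kcal/mol; the step told here stands under that range. The reaction energy with zero-point energy of a further step of this class is estimated by its electronic reaction energy less 4.4 kcal/mol, the margin being 0.8 kcal/mol, as far as that range reaches from the median; the margins told here describe the correction's spread, not the reaction energy's accuracy. This step by the coarser rule: 3.0 kcal/mol, against 1.8 kcal/mol from the calculation, a gap of 1.2 kcal/mol, inside that rule's margin of 1.4 kcal/mol. By the class's rule the estimate is 6.8 kcal/mol less 4.4 kcal/mol, or 2.4 kcal/mol: a gap of 0.6 kcal/mol to the computed 1.8 kcal/mol, inside that rule's margin of 0.8 kcal/mol; on this step the class's rule is the closer of the two; a step beyond the end of the class's range that lies nearer the median can still lie inside the class's margin, which is that range's longer side.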